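The isopropyl member is `CC(C)[C:3]1=[CH:2][CH2:5][C:8](=O)[O:9][C@H:6]1C>>CC(C)/[C:3]([CH:2]=[CH2:5])=[CH:6]\C.O=[C:8]=[O:9]`, and the isobutyl member is `CC(C)C[C:3]1=[CH:2][CH2:5][C:8](=O)[O:9][C@H:6]1C>>CC(C)C/[C:3]([CH:2]=[CH2:5])=[CH:6]\C.O=[C:8]=[O:9]`. One class holds both reactions shown: taken from left to right as drawn, either one is a retro-hetero-Diels-Alder loss of carbon dioxide from a 3,6-dihydro-2-pyranone to a diene. Both members start from one molecule, a six-membered ring with one oxygen atom, and both end in two molecules, a diene and carbon dioxide. On the left-hand side of each reaction the ring atoms are C3, C2, C5, C8, O9 and C6, in that order; a double bond joins C3 and C2, C8 also bears a carbonyl oxygen, and C6 bears a methyl group. On the right-hand side C5, C2, C3 and C6 make up the open chain of the diene, and C8 and O9 belong to carbon dioxide. The bonds C5-C8 and C6-O9 are gone in both reactions. No pair of atoms is newly joined: the right-hand side has double bonds at C5-C2, C3-C6 and O9-C8, each a single bond on the left-hand side, and C2-C3 drops to a single bond. The one group that is changed stands on C3: isopropyl in the isopropyl member, isobutyl in the isobutyl member. It is bonded to C3 on both sides of each reaction, and C3 is an atom whose bonds change. In the isopropyl group the carbon attached to C3 is the branching carbon, which bears two methyl groups; in the isobutyl group a methylene carbon stands between C3 and the branching carbon. The four numbers rest on the structures optimised at B3LYP-D3(BJ)/def2-SVP; what is compared throughout is the electronic reaction energy in the gas phase; one definition serves both members: right-hand side less left-hand side, taken between the separate, relaxed molecules of the two sides; reaction energies are ranked with their signs, the more negative being the lower, and not ranked at 1.0 kcal/mol or less apart. At B3LYP-D3(BJ)/def2-SVP the isopropyl member shows a reaction energy of 7.3 kcal/mol, the isobutyl member one of 4.2 kcal/mol: a difference of 3.1 kcal/mol, and the isobutyl member lies lower. For the reaction energy at B3LYP-D3(BJ)/def2-TZVP the calculation returns 1.2 kcal/mol for the isopropyl member and -1.9 kcal/mol for the isobutyl member: a difference of 3.1 kcal/mol, and the isobutyl member lies lower. Subtracting the isopropyl member's reaction energy from the isobutyl member's gives the energy of a formal exchange: the isobutyl member's reaction forwards, the isopropyl member's backwards. The isopropyl member's reaction energy shifts by -6.1 kcal/mol between B3LYP-D3(BJ)/def2-SVP and B3LYP-D3(BJ)/def2-TZVP; the isobutyl member's shifts by -6.1 kcal/mol: the difference stays at -3.1 kcal/mol, the same to the tenth. From 307 reactions of this class 388 pairs were formed and counted: the median sizes are 6.6 kcal/mol for the shift of a reaction energy and 0.3 kcal/mol for the change of a difference; in eight pairs out of ten the change stays at 0.8 kcal/mol or less; of 286 pairs with a lower member at B3LYP-D3(BJ)/def2-SVP, that member is still the lower at B3LYP-D3(BJ)/def2-TZVP in 260, the other one in none, and the call is too close in 26; this pair was itself counted for the class. Looking ahead to the next pair of this class, take the difference as it stands at B3LYP-D3(BJ)/def2-SVP and use that value at B3LYP-D3(BJ)/def2-TZVP: eight pairs out of ten stay within 0.8 kcal/mol; in 260 of the 286 ranked pairs the lower member stays the same; one reaction energy alone shifts by 6.6 kcal/mol in the median, at least double the 0.3 kcal/mol of a difference; the counts compare one setting with the other and give no verdict on either level. The rule holds exactly here: the difference is the same to the tenth at both settings; the isobutyl member stays the lower member, at B3LYP-D3(BJ)/def2-SVP and at B3LYP-D3(BJ)/def2-TZVP.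

How often such an estimate holds was counted on some computed cases of the class; for further cases it may hold less often.

On the same geometries ωB97M-V/def2-TZVP gives reaction energies of +8.1 kcal/mol for the isopropyl member and +4.5 kcal/mol for the isobutyl member. Whether the step for the isobutyl member is uphill or downhill therefore depends on the level.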